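I start with what is drawn. The diene is `CO[C:7]([CH:3]=[CH2:1])=[CH2:8]`. A methoxy group stands on C7, an inner carbon of the chain. C8 is the methylene end bonded directly to C7, and C1 is the other methylene end, bonded to C3. The other molecule is `C1CC[C:6](=[S:5])C1`. C6 is doubly bonded to S5, and C6 belongs to a five-membered ring of carbon atoms.

The diene has two ends, and the carbon-sulfur double bond has two ends. I see two ways to pair them. One branch is `CO[C:7]([CH:3]=[CH2:1])=[CH2:8].C1CC[C:6](=[S:5])C1>>CO[C:7]1=[CH:3][CH2:1][C:6]2(CCCC2)[S:5][CH2:8]1`. Here C1-C6 forms and C8-S5 forms. S5 ends up bonded to C8, and C8 is bonded to the carbon with the methoxy group. The other branch is `CO[C:7]([CH:3]=[CH2:1])=[CH2:8].C1CC[C:6](=[S:5])C1>>CO[C:7]1=[CH:3][CH2:1][S:5][C:6]2(CCCC2)[CH2:8]1`. Here C8-C6 forms and C1-S5 forms. S5 ends up bonded to C1, and C3 stands between C1 and C7. Each product has a six-membered ring with one sulfur atom in it, and that ring shares one carbon with the five-membered ring.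

The remaining bond changes are common to both branches. C3-C7 rises to a double bond. C1-C3 drops to a single bond. C7-C8 drops to a single bond. C6-S5 drops to a single bond. The branches differ in one thing: which diene end takes sulfur and which takes C6. I name them by the place of sulfur relative to the methoxy group, the inner substituent: sulfur near and sulfur far.

Now I put down what is open. How long are the new bonds at each transition state? Which of the two new bonds has come further? How high is each barrier? Which atoms differ in charge at the two saddle points? I take these in turn.

Bond orders are Wiberg bond orders in the IAO basis and charges are IAO charges, at B3LYP-D3(BJ)/def2-SVP. I follow each branch to its saddle point. The branch that ties S5 to C8 shows 2.25 Å for C1-C6 and 2.46 Å for C8-S5 at the transition state of the sulfur near inner substituent path. Which of those two new bonds has come further? C8-S5 and C1-C6 are about equally far along at the transition state of the sulfur near inner substituent path. The branch that ties S5 to C1 shows 2.29 Å for C8-C6 and 2.65 Å for C1-S5 at the transition state of the sulfur far from inner substituent path. Where do the two saddle points stand along their paths? The transition state is early in both paths.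

Now the heights. Here the level is ωB97M-V/def2-TZVP//B3LYP-D3(BJ)/def2-SVP in the gas phase, energies are told in electronic energy and a barrier is measured from the separated molecules, save where something else is named. I set the two barriers side by side: from the sulfur near inner substituent path to the sulfur far from inner substituent path the barrier in electronic energy above the separated molecules at ωB97M-V/def2-TZVP//B3LYP-D3(BJ)/def2-SVP in the gas phase goes down by 1.1 kcal/mol, from 18.5 kcal/mol to 17.4 kcal/mol. The sulfur far from inner substituent path is favoured over the sulfur near inner substituent path, of the paths computed. Next I look at the products of the two branches. The reaction energy in electronic energy between the separate, relaxed molecules of the two sides at ωB97M-V/def2-TZVP//B3LYP-D3(BJ)/def2-SVP in the gas phase on the sulfur near inner substituent path, -38.5 kcal/mol, and that on the sulfur far from inner substituent path, -39.3 kcal/mol, are about the same.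

I go back to the saddle points and read the atoms one at a time. At the two diene ends the calculation has a charge of -0.25 e on C1 at the transition state of the sulfur near inner substituent path and a charge of -0.32 e on C8. Those two ends in the rival structure have a charge of -0.22 e on C1 at the transition state of the sulfur far from inner substituent path and a charge of -0.31 e on C8. Now the carbon of the other molecule: the charge on C6 at the transition state of the sulfur near inner substituent path, -0.09 e, is more negative than that at the transition state of the sulfur far from inner substituent path, -0.05 e. Sulfur comes next: the charge on S5 at the transition state of the sulfur near inner substituent path, -0.08 e, is more positive than that at the transition state of the sulfur far from inner substituent path, -0.16 e. Does the charge on sulfur go along with the barrier here? In this pair the lower barrier in electronic energy above the separated molecules at ωB97M-V/def2-TZVP//B3LYP-D3(BJ)/def2-SVP in the gas phase goes with the more negative charge on S5 at the transition state.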